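The question: which way round does the nitrile oxide `C=C[C:8]#[N+:5][O-:4]` add to the alkyne `CO[C:9]#[CH:3]`, and how do the two transition states differ?

The vinyl group sits on C8, the carbon end of the nitrile oxide, and the other end, O4, carries nothing beyond its bond to N5. On the alkyne, C9 bears the methoxy group and C3 bears a hydrogen. Each end of the nitrile oxide can meet either alkyne carbon, and that gives two paths to a five-membered ring. On the substituted carbon at oxygen path, `C=C[C:8]#[N+:5][O-:4].CO[C:9]#[CH:3]>>C=C[c:8]1[n:5][o:4][c:9](OC)[cH:3]1`, C8-C3 forms and O4-C9 forms, leaving the methoxy carbon bonded to the ring oxygen in `C=Cc1cc(OC)on1`. On the substituted carbon at carbon path, `C=C[C:8]#[N+:5][O-:4].CO[C:9]#[CH:3]>>C=C[c:8]1[n:5][o:4][cH:3][c:9]1OC`, C8-C9 forms and O4-C3 forms, leaving the methoxy carbon bonded to the vinyl-bearing carbon in `C=Cc1nocc1OC`.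

From the structures alone, the forecaster reasoned that the methoxy lone pair would give the alkyne a strongly polarised occupied frontier orbital with its large coefficient on C3. It reasoned that the empty frontier orbital of the nitrile oxide would have its large coefficient on C8. The forecaster expected that matching these coefficients would pair C8 with C3 and O4 with C9. The alternative path would set the methoxy group next to the vinyl group, and the forecaster argued that this would work against the approach. The forecaster expected that the path with the methoxy carbon beside the ring oxygen would have the lower barrier, and it guessed a figure for the gap between the two.

Unless something else is named, barriers are counted from the separated molecules and given in electronic energy, in the gas phase, at ωB97M-V/def2-TZVP//B3LYP-D3(BJ)/def2-SVP. On the ordering of the two barriers, the blind forecast that the substituted carbon at oxygen path would have the lower barrier holds: the barrier in electronic energy above the separated molecules at ωB97M-V/def2-TZVP//B3LYP-D3(BJ)/def2-SVP in the gas phase on the substituted carbon at carbon path, 16.0 kcal/mol, is higher than that on the substituted carbon at oxygen path, 14.2 kcal/mol. The blind forecast of 4.0 kcal/mol for the gap by which the substituted carbon at oxygen path would lie below the other, both barriers taken in electronic energy above the separated molecules at ωB97M-V/def2-TZVP//B3LYP-D3(BJ)/def2-SVP in the gas phase, came out 2.2 kcal/mol too large.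

In the calculation, the substituted carbon at oxygen path is favoured over the substituted carbon at carbon path, of the paths computed, and the barrier in electronic energy above the separated molecules at ωB97M-V/def2-TZVP//B3LYP-D3(BJ)/def2-SVP in the gas phase of the substituted carbon at oxygen path lies 1.8 kcal/mol below that of the substituted carbon at carbon path. For the geometry's own level, the barrier in electronic energy above the separated molecules at B3LYP-D3(BJ)/def2-SVP in the gas phase on the substituted carbon at carbon path, 11.3 kcal/mol, is higher than that on the substituted carbon at oxygen path, 8.6 kcal/mol. The products of the two paths differ as well, and the reaction energy in electronic energy between the separate, relaxed molecules of the two sides at ωB97M-V/def2-TZVP//B3LYP-D3(BJ)/def2-SVP in the gas phase on the substituted carbon at carbon path, -87.7 kcal/mol, is higher than that on the substituted carbon at oxygen path, -95.0 kcal/mol.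

Now the transition states, where the reacting atoms form a ring of five atoms on both paths. The bond orders are of Wiberg's kind, in the IAO basis and the charges are IAO charges, at B3LYP-D3(BJ)/def2-SVP. The transition state is early in both paths, and the two paths are about the same in the mean share of their change in bond order that the two forming bonds have made and the charge on C8, all at the transition state. The transition states part in two places. The first concerns the two new bonds, and the synchronicity at the transition state of the substituted carbon at carbon path, 0.87, is larger than that at the transition state of the substituted carbon at oxygen path, 0.65. The second sits on the oxygen end of the nitrile oxide, where the charge on O4 at the transition state of the substituted carbon at oxygen path, -0.36 e, is more negative than that at the transition state of the substituted carbon at carbon path, -0.29 e.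

Does the charge on O4 go along with the barrier in this pair?

In this pair the lower barrier in electronic energy above the separated molecules at ωB97M-V/def2-TZVP//B3LYP-D3(BJ)/def2-SVP in the gas phase goes with the more negative charge on O4 at the transition state.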